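Problem. The reaction is `[NH2+]=[C-:1][NH2:7].C=[CH:10][CH2:3][CH:5]=[O:6]>>[H]/[N:7]=[C:1](\N)[CH2:3][CH:5]([OH:6])[CH:10]=C`. How high is the barrier, and how long are the five forming and breaking bonds at the transition state? Give the answer in the following convention. The RGD1 data set reports no path followed from this saddle point at a DFT level; it assigned the saddle point to this reaction with a trained classifier. The saddle point and the energies are the set's: electronic energies at B3LYP-D3/TZVP in the gas phase, each side as the set optimised it, each molecule on its own. Ours, at B3LYP-D3(BJ)/def2-SVP on the set's geometries, are the bond orders (Wiberg, IAO basis) and the IAO charges.

Solution. Begin with the drawn structures. In the reactants C3 is a methylene carbon that sits between the vinyl carbon C10 and the aldehyde carbon C5, and H7 is bonded to N7 next to the carbene-like carbon C1. In the product C3 is bonded to C1, the vinyl group stands on C5, and the former H7 is on O6. Bond by bond: C3-C1 forms, C5-C10 forms, O6-H7 forms, C3-C10 breaks, N7-H7 breaks. The reacting atoms make a ring of seven at the transition state.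

How costly should this be? The forecaster reasoned that displacing a carbon from a saturated carbon is expensive, since the bond to be cut is strong and nonpolar. It thought that the vinyl carbon is a poor leaving group, and that both partners would have to be heavily distorted. The forecaster judged that the new bonds would repay only part of this, so it expected a high barrier. For the geometry, it expected the breaking C3-C10 bond to be stretched but not gone. The forecaster argued that C5-C10 should still be long, since it thought that addition of a carbon to a carbonyl sets in late.

The computed climb comes out as a barrier of 47.9 kcal/mol above the separate reactants. The blind forecast of 45.0 kcal/mol for the barrier came out 2.9 kcal/mol too low. The overall balance is a reaction energy of -38.8 kcal/mol. The way back has a reverse barrier of 86.7 kcal/mol above the product.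

Now the geometry. The optimised saddle point has 2.28 Å for C3-C1 and 1.86 Å for C5-C10 and 1.84 Å for O6-H7 and 2.01 Å for C3-C10 and 1.03 Å for N7-H7 at the transition state. For the migrating vinyl group's old bond: the forecast of 2.10 Å for C3-C10 came out 0.09 Å too long, which counts as a hit. As to its new bond, the forecast of 2.20 Å for C5-C10 came out 0.34 Å too long. How far has each bond come? On the two carbon-carbon bonds at C10: C3-C10 has made 63% of its change in bond order, and C5-C10 has made 47% of its change in bond order. The attack at C3 is next: C3-C1 has made 34% of its change in bond order. For the hydrogen H7, N7-H7 has made 14% of its change in bond order, and O6-H7 has made 12% of its change in bond order. On average the several forming and breaking bonds stand at 34% of their change in bond order, and this is an early transition state.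

Answer: a barrier of 47.9 kcal/mol above the separate reactants at B3LYP-D3/TZVP; C3-C1 at 2.28 Å and C5-C10 at 1.86 Å and O6-H7 at 1.84 Å and C3-C10 at 2.01 Å and N7-H7 at 1.03 Å at the transition state.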